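`CC[C:8](/[CH:9]=[C:1](/C)[O:4][C:3](C)=O)=[N:6]\C`

The bonds at stake are N6-C3 and O4-C3, as drawn in `CC[C:8](/[CH:9]=[C:1](/C)[O:4][C:3](C)=O)=[N:6]\C>>CC/[C:8](=[CH:9]/[C:1](C)=[O:4])[N:6](C)[C:3](C)=O`. As drawn, from left to right, this step is a 1,5-shift of an acyl group from oxygen to nitrogen. The reactant is an enol acetate that also carries an imine. C3 is the carbonyl carbon of the acetyl group, and it sits on O4. O4 is bonded to C1, which bears a methyl group and is double-bonded to C9, a carbon with one hydrogen. C9 is joined to C8, the imine carbon, which bears an ethyl group and is double-bonded to N6. N6 bears a methyl group. O4 and N6 stand at the two ends of the chain O4, C1, C9, C8, N6. C3 passes from one end of that chain to the other: O4-C3 breaks and N6-C3 forms. C1-O4 rises to a double bond, and C9-C1 drops to a single bond. C8-C9 rises to a double bond, and N6-C8 drops to a single bond. The product is a ketone at C1, with its methyl group and O4, joined to the alkene carbon C9. The other alkene carbon, C8, bears the ethyl group and N6. N6 is now an amide nitrogen, bonded to its methyl group, C8 and C3. The structures are the gas-phase ones throughout, and a solvent model is laid on them in single-point calculations; the barriers told here are electronic energies, all at B3LYP-D3(BJ)/def2-SVP; as its zero a barrier has the reactant at its lowest located minimum. From the gas phase to a conductor-like polarizable continuum model of toluene this step's barrier goes from 5.8 kcal/mol to 4.4 kcal/mol, a shift of -1.4 kcal/mol with the change of medium. Looking at all 155 counted steps of this class, the median shift of the barrier is -0.9 kcal/mol; eight of ten lie between -1.5 kcal/mol and -0.2 kcal/mol; this step is one of the counted; it lies within that span. Should a further step of the class come up, to get the barrier in the conductor-like model of toluene, take 0.9 kcal/mol off the one in the gas phase, plus or minus 0.7 kcal/mol, the span's greatest distance from the median; the margin takes up the spread of the shift: how near a continuum model comes to a real solvent is another matter; with 0.7 kcal/mol of margin on 0.9 kcal/mol, eight cases of ten share the sign of the shift, while its size runs from -1.5 kcal/mol to -0.2 kcal/mol. On the present step 5.8 kcal/mol less 0.9 kcal/mol comes out at 4.9 kcal/mol, while the conductor-like model of toluene gives 4.4 kcal/mol, a distance of 0.5 kcal/mol, inside the margin; had nothing been taken off, 1.4 kcal/mol would lie between the two.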